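The forecaster looked at `c1(O)c(c2[C@H](Cn3nnc(c3)-c3ccc(OC)cc3)[C@]34C([C:5](=[CH2:1])[C@](C4)(O)CC[C@H]3c2cc1)=O)C.[CH2:9][N:8](C)C>>[CH2:1]([C:5]1C([C@]23[C@@H](CC[C@@]1(C3)O)c1c([C@@H]2Cn2cc(-c3ccc(cc3)OC)nn2)c(c(O)cc1)C)=O)[CH2:9][N:8](C)C` and thought at once of the radical carbon C9 going for the methylene carbon C1.

As drawn, the step is an addition of a carbon radical at the unsubstituted end of an alkene that bears a carbonyl group.

In the substrate, C1 is double-bonded to C5, and C5 also carries the ketone carbon and a ring carbon with a hydroxyl group. In the dimethylaminomethyl radical, C9 is bonded to N8, which bears two methyl groups. The new bond C1-C9 forms and C1-C5 becomes a single bond. In the product the radical centre sits on C5, beside the ketone. The phenol ring, the triazole and the methoxyphenyl group appear unchanged on both sides of the arrow.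

The forecaster reasoned that the nitrogen lone pair would raise the singly occupied orbital on C9 and make this radical strongly nucleophilic. It reasoned that the carbonyl group would lower the acceptor orbital of the alkene and put the largest coefficient on C1. The forecaster judged the polarities well matched. It expected attack at the terminal methylene to pay little penalty, away from the bridged skeleton. The step should trade a carbon-carbon pi bond for a sigma bond and give a stabilized radical next to the ketone, so the forecaster expected strong exothermicity. It inferred an early transition state with a long forming bond. The forecaster argued that the attraction between the partners in the gas phase would add to the apparent barrier. It thought some reorganization would also be needed to bring C9 over the alkene. The forecaster expected polar assistance to keep the barrier in check all the same. It concluded with one figure for the barrier and one for C1-C9 at the transition state.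

The neural network potential OrbMol v2 produced both geometries and energies.

Counting starts at the partners' complex, in gas-phase electronic energy.

The climb itself comes out as a 1.9 kcal/mol barrier. The blind forecast of 4.5 kcal/mol for the barrier lay 2.6 kcal/mol too high. Taking the step as a whole, the balance is a reaction energy of -24.3 kcal/mol between the two end minima. The barrier is counted from one conformer and arrangement of the partners, and a lower one is not ruled out.

Now the bonds. The alkene carbons show C1-C5 measuring 1.32 Å at the path's reactant end, C1-C5 measuring 1.34 Å in the transition structure and C1-C5 measuring 1.47 Å at the end of the path. On the amine side the computation gives N8-C9 at 1.37 Å at the reactant end of the path, N8-C9 measuring 1.36 Å at the saddle and N8-C9 measuring 1.45 Å at the path's product end. The new bond shows a C1-C9 separation of 1.56 Å at the product end of the path, and the transition state has C1-C9 at 2.68 Å at the saddle. The forecast of 2.40 Å for C1-C9 proved 0.28 Å too short. The potential was trained to match ωB97M-V in def2-TZVPD.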